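Notes for later. The drawing: `COC(=O)C[N+:7](=[CH2:9])[O-:3].Fc1ccc([C:6]#[CH:5])cc1>>COC(=O)C[N:7]1[CH2:9][C:6](c2ccc(F)cc2)=[CH:5][O:3]1`. On the left, N7 carries O3, the methylene end C9 and a side chain in which the ester group sits one carbon away from N7. In the other molecule C6 bears the ring with its para fluorine, and C5 is the terminal alkyne carbon with its hydrogen. C9-C6 forms and O3-C5 forms. C9-N7 drops to a single bond and C6-C5 to a double bond. The product is drawn with a five-membered ring.

As drawn, from left to right, this step is a 1,3-dipolar cycloaddition of a nitrone to an alkyne.

How hard should that be? The forecaster reasoned that the ester group would do little to the cycloaddition because it would not be conjugated with the dipole. The forecaster reasoned that the fluorine would leave the frontier orbitals of the alkyne close to unchanged. Bending the linear alkyne was expected to cost energy, and the nitrone would have to bend at nitrogen too. The forecaster judged the electronic gap between this neutral dipole and the aryl alkyne to be fairly large. For the whole step, the forecaster expected a strong release of energy. Two pi bonds would be traded for two new single bonds, and the product would keep a carbon-carbon double bond conjugated to the aryl ring.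

Now the energies. Unless something else is named, an energy here is an electronic energy at ωB97M-V/def2-TZVP on geometries from B3LYP-D3(BJ)/def2-SVP in the gas phase and a barrier is counted from the separated molecules. The climb comes out in the calculation as an 11.9 kcal/mol barrier at ωB97M-V/def2-TZVP//B3LYP-D3(BJ)/def2-SVP in the gas phase, in electronic energy, above the separated molecules. The blind forecast of 14.5 kcal/mol for the barrier in electronic energy above the separated molecules at ωB97M-V/def2-TZVP//B3LYP-D3(BJ)/def2-SVP in the gas phase came out 2.6 kcal/mol too high.

Same geometries, other levels: the barrier in electronic energy above the separated molecules in the gas phase, always with the saddle point and the minima on both sides as optimised at B3LYP-D3(BJ)/def2-SVP, comes to 6.1 kcal/mol at B3LYP-D3(BJ)/def2-SVP, 5.3 kcal/mol at PBE0-D3(BJ)/def2-SVP, 10.0 kcal/mol at PBE0-D3(BJ)/def2-TZVP and 11.9 kcal/mol at ωB97M-V/def2-TZVP. Now the shifts against the level that made the geometries. Going from B3LYP-D3(BJ)/def2-SVP to PBE0-D3(BJ)/def2-SVP//B3LYP-D3(BJ)/def2-SVP, in electronic energy in the gas phase, moves the barrier, counted from the separated molecules, by 0.8 kcal/mol: the two values count as about the same. Next, with the wider basis, going from B3LYP-D3(BJ)/def2-SVP to PBE0-D3(BJ)/def2-TZVP//B3LYP-D3(BJ)/def2-SVP, in electronic energy in the gas phase, raises the barrier, counted from the separated molecules, by 3.9 kcal/mol.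

Then the continuum media. Going from the gas phase to a conductor-like polarizable continuum model of acetonitrile at B3LYP-D3(BJ)/def2-SVP, in electronic energy, raises the barrier, counted from the separated molecules, by 3.8 kcal/mol. With the other model of that solvent, going from the gas phase to the SMD (solvation model based on density) continuum model of acetonitrile at B3LYP-D3(BJ)/def2-SVP, in electronic energy, raises the barrier, counted from the separated molecules, by 3.1 kcal/mol. Switching solvent, going from the gas phase to a conductor-like polarizable continuum model of toluene at B3LYP-D3(BJ)/def2-SVP, in electronic energy, raises the barrier, counted from the separated molecules, by 2.1 kcal/mol. Likewise, going from the gas phase to the SMD (solvation model based on density) continuum model of toluene at B3LYP-D3(BJ)/def2-SVP, in electronic energy, raises the barrier, counted from the separated molecules, by 2.1 kcal/mol.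

Where does the step lead? It has a reaction energy of -45.5 kcal/mol at B3LYP-D3(BJ)/def2-SVP in the gas phase, in electronic energy, between the minima at the two ends of the path. It also has a reaction energy of -47.1 kcal/mol at ωB97M-V/def2-TZVP//B3LYP-D3(BJ)/def2-SVP in the gas phase, in electronic energy, between the minima at the two ends of the path. The calculation assigns it a reaction energy of -53.1 kcal/mol at ωB97M-V/def2-TZVP//B3LYP-D3(BJ)/def2-SVP in the gas phase, in electronic energy, between the separate, relaxed molecules of the two sides. The blind forecast of -42.0 kcal/mol for the reaction energy in electronic energy between the separate, relaxed molecules of the two sides at ωB97M-V/def2-TZVP//B3LYP-D3(BJ)/def2-SVP in the gas phase came out 11.1 kcal/mol too high.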